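The question: which orientation of addition of `[CH2-][N+]#CC` across the ring double bond of `O=C1C=CCO1` has the lower barrier, and what do the two transition states look like?

In `C[C:4]#[N+:1][CH2-:3]` the carbon C4 carries a methyl group and is joined to N1, which bears the formal positive charge. N1 is joined in turn to C3, a methylene end with the formal negative charge. The two carbon ends of this chain of three atoms, C3 and C4, are the atoms that react. The lactone ring of the second molecule holds five atoms, four carbons and one oxygen. In `O=C1OC[CH:2]=[CH:7]1` the reacting atoms are the ring carbons C2 and C7, joined by the double bond, and each of them carries one hydrogen. C7 stands directly on the carbonyl carbon of the ester group. C2 stands on the ring methylene, which carries the ring oxygen.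

Two bonds form on either path, and the fork lies in which end of the chain meets which ring carbon. On path 1, C4-C7 forms and C3-C2 forms, giving `C[C:4]1=[N:1][CH2:3][C@@H:2]2COC(=O)[C@H:7]12`. On path 2, C4-C2 forms and C3-C7 forms, as drawn in `C[C:4]#[N+:1][CH2-:3].O=C1OC[CH:2]=[CH:7]1>>C[C:4]1=[N:1][CH2:3][C@@H:7]2C(=O)OC[C@H:2]12`. On both paths C2-C7 drops to a single bond, N1-C4 drops from a triple to a double bond, and a new ring closes through C4, N1, C3 and the two former alkene carbons. The products differ in one respect: on path 1 the carbon carrying the carbonyl group ends up bonded to the methyl-bearing C4, and on path 2 it ends up bonded to the former methylene end C3.

From these structures the forecaster reasoned that C3 would be the nucleophilic end of the dipole and that C4 would be the electrophilic end, which is probably mistaken, since the nucleophilic end of a simple nitrile ylide is usually the nitrile carbon, here C4. The forecaster thought that the carbonyl group would draw electron density from the double bond. It reasoned that C2 would be the electrophilic site and that C7 would best carry incipient negative charge. Path 1 would pair C3 with C2 and C4 with C7, while path 2 would invert both matchings. The forecaster argued that path 2 would also bring the methyl-bearing C4 to the carbon next to the ring methylene. The forecaster expected that path 1 would have the lower barrier.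

The level is ωB97M-V/def2-TZVP//B3LYP-D3(BJ)/def2-SVP in the gas phase, the energies are given in electronic energy and a barrier is counted from the separated molecules, unless something else is named. On the height of the two barriers, the blind forecast that path 1 would have the lower barrier does not hold: the barrier in electronic energy above the separated molecules at ωB97M-V/def2-TZVP//B3LYP-D3(BJ)/def2-SVP in the gas phase on path 2, 1.0 kcal/mol, and that on path 1, 0.7 kcal/mol, are about the same.

What do the two forming bonds look like at each saddle point? C4-C2 at the transition state of path 2, 2.34 Å, is shorter than C3-C7, 2.62 Å. C3-C2 at the transition state of path 1, 2.52 Å, is longer than C4-C7, 2.45 Å.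

The next question concerns the progress of these bonds, and here by bond order is meant the Wiberg bond order in the IAO basis, at B3LYP-D3(BJ)/def2-SVP. Measured in that way, the two paths are about the same in the mean share of their change in bond order that the two forming bonds have made and the synchronicity, all at the transition state. The transition state is early in both paths.

Back to the energy between the two orientations: the barrier in electronic energy above the separated molecules at ωB97M-V/def2-TZVP//B3LYP-D3(BJ)/def2-SVP in the gas phase of path 1 and that of path 2 lie 0.3 kcal/mol apart, which counts as about the same. Path 1 and path 2 lie too close to name a winner.

For the products `CC1=NC[C@@H]2C(=O)OC[C@H]12` and `CC1=NC[C@@H]2COC(=O)[C@H]12`, the reaction energy in electronic energy between the separate, relaxed molecules of the two sides at ωB97M-V/def2-TZVP//B3LYP-D3(BJ)/def2-SVP in the gas phase on path 2, -76.2 kcal/mol, and that on path 1, -76.3 kcal/mol, are about the same.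

The method used for the geometries gives a last comparison: the barrier in electronic energy above the separated molecules at B3LYP-D3(BJ)/def2-SVP in the gas phase on path 2, -2.2 kcal/mol, and that on path 1, -2.9 kcal/mol, are about the same.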